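Start with what you can read off the drawing: `C[N-:8][N+:5]#[C:4]c1ccc([N+](=O)[O-])cc1.C[N:1]=[CH2:2]>>C[N:8]1[N:5]=[C:4](c2ccc([N+](=O)[O-])cc2)[N:1](C)[CH2:2]1`. Partner A is `C[N-:8][N+:5]#[C:4]c1ccc([N+](=O)[O-])cc1`, which bears C4, N5 and N8, and partner B is `[CH2:2]=[N:1]C`, which bears N1 and C2. Now look at the reacting atoms. In partner A a nitrophenyl ring sits on C4 and a methyl group sits on N8, with N5 between them carrying no group. In partner B a methyl group sits on N1, and C2 is a methylene end. As drawn, from left to right, this step is a 1,3-dipolar cycloaddition of a nitrile imine to an imine.

What has to happen? Two bonds form, C4-N1 and N8-C2, and the product is a ring of five atoms. The double bond N1-C2 drops to a single bond, and the triple bond C4-N5 drops to a double bond. That leaves you with open questions. Does C4-N1 change before N8-C2, or the other way round? Is there an intermediate on the way? Which partner gives electrons?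

Go to the transition state. How long are the new bonds there? The optimised structure has 2.14 Å for C4-N1 and 2.60 Å for N8-C2 at the transition state. For what comes next, charges are IAO charges and bond orders are Wiberg bond orders in the IAO basis, at B3LYP-D3(BJ)/def2-SVP. How far has each new bond come? The saddle point has C4-N1 with a bond order of 0.25 at the transition state and N8-C2 with a bond order of 0.12. Averaged over the pair, the two forming bonds have made 17% of their change in bond order on average, and this is an early transition state. And the sequence? Along the path C4-N1 changes before N8-C2, and the path runs in two stages through a single transition state, with no minimum between them.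

Which partner gives electrons, then? The gap from the HOMO of partner A to the LUMO of partner B at B3LYP-D3(BJ)/def2-SVP, 5.7 eV, is larger than the gap from the HOMO of partner B to the LUMO of partner A at B3LYP-D3(BJ)/def2-SVP, 4.1 eV. As for the charge itself, partner B has given up 0.08 e of charge at the transition state.

What does it cost to bend each partner into shape? Energies enter now: unless something else is named, barriers are counted from the complex of the two partners and given in electronic energy, in the gas phase, at ωB97M-V/def2-TZVP//B3LYP-D3(BJ)/def2-SVP. The electronic distortion energy of partner A at B3LYP-D3(BJ)/def2-SVP in the gas phase, 10.7 kcal/mol, is larger than that of partner B, 0.6 kcal/mol. Against that stands an electronic interaction energy of -14.3 kcal/mol between the two distorted partners at the transition state at B3LYP-D3(BJ)/def2-SVP in the gas phase.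

So how high is the barrier? The calculation gives a 7.6 kcal/mol barrier in electronic energy above the complex of the two partners at ωB97M-V/def2-TZVP//B3LYP-D3(BJ)/def2-SVP in the gas phase. And where does the step end? It closes with a reaction energy that comes to -61.5 kcal/mol in electronic energy between the minima at the two ends of the path at ωB97M-V/def2-TZVP//B3LYP-D3(BJ)/def2-SVP in the gas phase.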